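As drawn, `[CH:9]#[N+:6][CH2-:4]` is a chain of three heavy atoms. C9 bears one hydrogen, N6 carries the formal positive charge, and the methylene end C4 carries the formal negative charge. The partner `C[C:5]#[C:8]OC` has a triple bond between C5 and C8, with a methyl group on C5 and a methoxy group on C8. In the product `CO[C:8]1=[C:5](C)[CH:9]=[N:6][CH2:4]1` C9-C5 forms and C4-C8 forms, so a ring closes. That ring has five members as drawn, and it keeps the methoxy and methyl groups on neighbouring carbons.

The forecaster reasoned that the three-atom partner has a narrow gap between its frontier orbitals and should therefore react readily even with an alkyne of this kind. It reasoned that the methoxy group would push electron density into the triple bond and that this should suit the positively polarised end at C9. The methyl group was expected to matter only slightly. The forecaster concluded that the climb from the complex should be easy. For the energy released, the forecaster argued that pi bonds and a formal charge separation would be exchanged for two sigma bonds, and it expected the product to keep two conjugated double bonds in an unstressed ring.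

The convention comes before any number: barriers are counted from the complex of the two partners; unless something else is named they are given in electronic energy, in the gas phase, at ωB97M-V/def2-TZVP//B3LYP-D3(BJ)/def2-SVP. For this saddle point the calculation finds a barrier of 13.9 kcal/mol in electronic energy above the complex of the two partners at ωB97M-V/def2-TZVP//B3LYP-D3(BJ)/def2-SVP in the gas phase. On the height of the climb, the blind forecast of 9.0 kcal/mol for the barrier in electronic energy above the complex of the two partners at ωB97M-V/def2-TZVP//B3LYP-D3(BJ)/def2-SVP in the gas phase was 4.9 kcal/mol too low. The path ends with a reaction energy of -99.0 kcal/mol in electronic energy between the minima at the two ends of the path at ωB97M-V/def2-TZVP//B3LYP-D3(BJ)/def2-SVP in the gas phase. The blind forecast of -72.0 kcal/mol for the reaction energy in electronic energy between the minima at the two ends of the path at ωB97M-V/def2-TZVP//B3LYP-D3(BJ)/def2-SVP in the gas phase was 27.0 kcal/mol too high.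

The same saddle point can be quoted in other kinds of energy. Zero-point energy is the vibrational energy that a molecule retains even in its lowest vibrational state. With it included, the optimised structures yield a barrier of 14.3 kcal/mol in electronic energy with zero-point energy above the complex of the two partners at ωB97M-V/def2-TZVP//B3LYP-D3(BJ)/def2-SVP in the gas phase. The enthalpy version is a barrier of 13.1 kcal/mol in enthalpy above the complex of the two partners at ωB97M-V/def2-TZVP//B3LYP-D3(BJ)/def2-SVP in the gas phase. For the harmonic free energy, going from electronic energy to free energy (harmonic, 1 atm) at B3LYP-D3(BJ)/def2-SVP in the gas phase raises the barrier, counted from the complex of the two partners, by 3.8 kcal/mol. With the low modes treated after Grimme, going from electronic energy to free energy (low modes after Grimme, 1 atm) at B3LYP-D3(BJ)/def2-SVP in the gas phase raises the barrier, counted from the complex of the two partners, by 2.3 kcal/mol. Quoted at the other standard state, the saddle point has a barrier of 17.8 kcal/mol in free energy (harmonic, 1 M) above the complex of the two partners at ωB97M-V/def2-TZVP//B3LYP-D3(BJ)/def2-SVP in the gas phase.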